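`FC(F)[CH2:4][OH:1].COC[C:2](C)=[O:6]>>FC(F)[CH:4]=[O:1].COC[C@H:2](C)[OH:6]`

`Brc1ccc([CH2:4][OH:1])cc1.COC[C:2](C)=[O:6]>>Brc1ccc([CH:4]=[O:1])cc1.COC[C@@H:2](C)[OH:6]`

As drawn, from left to right, either reaction is an uncatalysed transfer of two hydrogens from an alcohol to a carbonyl group.

The single change between the two structures is the group on C4: the difluoromethyl member has a difluoromethyl group there, the 4-bromophenyl member a 4-bromophenyl group. In each member this group is bonded directly to C4, a reacting atom whose bond to H4 breaks. C4 also bears O1 and a second hydrogen besides H4, and O1 carries H1, so each alcohol is a primary alcohol. In the difluoromethyl member, the carbon bonded to C4 carries two fluorines and one hydrogen. In the 4-bromophenyl member, that carbon belongs to a six-membered benzene ring, and the bromine stands para to it. The carbonyl partner is a ketone, drawn alike in both members: C2 is double-bonded to O6 and bears a methyl group and a methoxymethyl group. Two bonds form, H4-C2 and H1-O6, and two break, H4-C4 and O1-H1. H4 thus passes from C4 to C2, and H1 passes from O1 to O6. C4-O1 rises to a double bond, and C2-O6 drops to a single bond. Each alcohol becomes an aldehyde with C4 as its carbonyl carbon. The ketone becomes a secondary alcohol in which C2 bears the former H4, the hydroxyl oxygen O6, the methyl group and the methoxymethyl group.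

The two barriers have the same kind of zero: the separated molecules; two barriers that lie 1.0 kcal/mol or less apart count as too close to call; one set of geometries, from B3LYP-D3(BJ)/def2-SVP, serves both levels; electronic energy and the gas phase apply to every barrier here.

At M06-2X/def2-TZVP the barrier is 31.9 kcal/mol for the difluoromethyl member and 23.9 kcal/mol for the 4-bromophenyl member: the 4-bromophenyl member has the lower barrier, by 8.0 kcal/mol.

For the difluoromethyl member the barrier at ωB97M-V/def2-TZVP is 32.8 kcal/mol, for the 4-bromophenyl member it is 24.8 kcal/mol; between the two lies a gap of 8.0 kcal/mol, the 4-bromophenyl member being the lower.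

The difluoromethyl member's barrier moves by +0.9 kcal/mol from M06-2X/def2-TZVP to ωB97M-V/def2-TZVP, the 4-bromophenyl member's by +0.9 kcal/mol: taken as the 4-bromophenyl member's barrier less the difluoromethyl member's, the gap is -8.0 kcal/mol before the change and after, the same to the tenth.

Among 271 counted pairs that 267 reactions of the class form, the same change of level moves a barrier by 1.2 kcal/mol in the median and a pair's gap by 0.2 kcal/mol, sizes without sign; eight of ten gaps move by 0.3 kcal/mol or less; where the gap is called at M06-2X/def2-TZVP, in 144 pairs, the order holds at ωB97M-V/def2-TZVP in 133, turns in none and is too close to call in 11; the class's count takes in this pair too.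

As for a further pair of this class, the gap at ωB97M-V/def2-TZVP is estimated as the gap at M06-2X/def2-TZVP, plus or minus 0.3 kcal/mol in eight cases of ten; against a gap's 0.2 kcal/mol, a barrier's own median move is 1.2 kcal/mol: twice as much or more; these numbers leave aside how near either level comes to the truth.

Here the gap moves by 0.0 kcal/mol, which is within the allowance of 0.3 kcal/mol; the order of the two holds, with the 4-bromophenyl member the lower at M06-2X/def2-TZVP as at ωB97M-V/def2-TZVP.

How often such an estimate holds was counted on some computed cases of the class; for further cases it may hold less often.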